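`CS(=O)(=O)/[CH:7]=[CH:5]/[CH:9]=[CH2:2].Clc1ccccc1[CH:8]=[O:1]`

Bonds to make: C2-C8 and C7-O1, in `CS(=O)(=O)/[CH:7]=[CH:5]/[CH:9]=[CH2:2].Clc1ccccc1[CH:8]=[O:1]>>CS(=O)(=O)[C@H:7]1[CH:5]=[CH:9][CH2:2][C@H:8](c2ccccc2Cl)[O:1]1`. C9-C5 rises to a double bond. C2-C9 drops to a single bond. C5-C7 drops to a single bond. C8-O1 drops to a single bond. The methylsulfonyl group stands on C7 and the ortho-chlorophenyl ring stands on C8. O1, C7, C5, C9, C2 and C8 end up in a six-membered ring.

The step drawn here, read from left to right, is a hetero-Diels-Alder reaction of a diene with a heterodienophile.

The transition state is exo, and its reacting atoms form a ring of six atoms. I want a number for the climb to that saddle point. But what does "the barrier" mean here? Which kind of energy do I quote? How far does each kind move the number? And what happens when I keep the geometries and change the level?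

I start by fixing my convention: the level is ωB97M-V/def2-TZVP//B3LYP-D3(BJ)/def2-SVP in the gas phase, the energies are given in electronic energy and a barrier is counted from the separated molecules, unless something else is named. For this saddle point the calculation gives a barrier of 25.9 kcal/mol at ωB97M-V/def2-TZVP//B3LYP-D3(BJ)/def2-SVP in the gas phase, in electronic energy, above the separated molecules.

That is the bare electronic energy. I go on from it one kind at a time, and I keep the same saddle point throughout.

Zero-point energy comes in next, and I arrive at a barrier of 27.6 kcal/mol at ωB97M-V/def2-TZVP//B3LYP-D3(BJ)/def2-SVP in the gas phase, in electronic energy with zero-point energy, above the separated molecules. For enthalpy I write down a barrier of 26.8 kcal/mol at ωB97M-V/def2-TZVP//B3LYP-D3(BJ)/def2-SVP in the gas phase, in enthalpy, above the separated molecules. Now free energy, with every vibration harmonic: the calculation has a barrier of 41.0 kcal/mol at ωB97M-V/def2-TZVP//B3LYP-D3(BJ)/def2-SVP in the gas phase, in free energy (harmonic, 1 atm), above the separated molecules.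

The soft vibrations are the next thing to settle. The treatment of low modes after Grimme gives each vibration an entropy between that of a harmonic oscillator and that of a free rotor, the softer the vibration, the closer to the rotor, while zero-point energy and enthalpy stay harmonic. With that treatment I note a barrier of 42.5 kcal/mol at ωB97M-V/def2-TZVP//B3LYP-D3(BJ)/def2-SVP in the gas phase, in free energy (low modes after Grimme, 1 atm), above the separated molecules.

The standard state is the last switch on the energy side. In the harmonic treatment I now have a barrier of 39.2 kcal/mol at ωB97M-V/def2-TZVP//B3LYP-D3(BJ)/def2-SVP in the gas phase, in free energy (harmonic, 1 M), above the separated molecules. In the Grimme treatment I have a barrier of 40.6 kcal/mol at ωB97M-V/def2-TZVP//B3LYP-D3(BJ)/def2-SVP in the gas phase, in free energy (low modes after Grimme, 1 M), above the separated molecules.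

That finishes the kinds of energy. I go back to electronic energy and change the level alone.

Keeping the structures of the saddle point and of the minima on both sides as B3LYP-D3(BJ)/def2-SVP gave them, the barrier in electronic energy above the separated molecules in the gas phase is 19.2 kcal/mol at B3LYP-D3(BJ)/def2-SVP, 30.0 kcal/mol at B3LYP/6-31G(d), 21.9 kcal/mol at M06-2X/6-31G(d), 25.4 kcal/mol at ωB97X-D/6-311+G(d,p) and 25.9 kcal/mol at ωB97M-V/def2-TZVP.

Now I set each level against the one that made the geometries. I begin with the smallest basis pairing on my list: going from B3LYP-D3(BJ)/def2-SVP to B3LYP/6-31G(d)//B3LYP-D3(BJ)/def2-SVP, in electronic energy in the gas phase, raises the barrier, counted from the separated molecules, by 10.8 kcal/mol (this shift includes the effect of dropping the dispersion correction). The next functional goes the same way: going from B3LYP-D3(BJ)/def2-SVP to M06-2X/6-31G(d)//B3LYP-D3(BJ)/def2-SVP, in electronic energy in the gas phase, raises the barrier, counted from the separated molecules, by 2.7 kcal/mol. I take the third one in turn: going from B3LYP-D3(BJ)/def2-SVP to ωB97X-D/6-311+G(d,p)//B3LYP-D3(BJ)/def2-SVP, in electronic energy in the gas phase, raises the barrier, counted from the separated molecules, by 6.2 kcal/mol.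

That leaves the far end of the path, the finished ring.

The geometry's own level ends on a reaction energy of -20.8 kcal/mol at B3LYP-D3(BJ)/def2-SVP in the gas phase, in electronic energy, between the minima at the two ends of the path.

My reference level ends on a reaction energy of -22.5 kcal/mol at ωB97M-V/def2-TZVP//B3LYP-D3(BJ)/def2-SVP in the gas phase, in electronic energy, between the minima at the two ends of the path.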